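Reading this as a synthetic chemist, I start with the drawing and leave the energies for later. The bonds to deal with are in `C/[C:7](=[N:5]\C1CC1)[N-:2][N+:3]#[C:1]C#N>>C[c:7]1[n:5](C2CC2)[c:1](C#N)[n:3][n:2]1`: C1-N5 has to be made, and nothing drawn has to be broken. Take the left side atom by atom. C7 carries the methyl group and is joined to N2 by a single bond and to N5 by a double bond. N5 carries the cyclopropyl group. N2 holds the formal minus charge, and N3, next to it, holds the formal plus charge. N3 is triply bonded to C1, and C1 carries the cyano group. As drawn, from left to right, this step is a ring closure of an N-imidoyl nitrile imine to a 4H-1,2,4-triazole.

The atoms N5, C7, N2, N3 and C1 form an open chain, so the new bond joins its two ends. Nothing comes in from outside: there is one molecule on the left and one on the right. The new ring has five members, and the formal charges are gone on the right side. Around that ring, N2-C7 gains double-bond character and C7-N5 drops to a single bond. C1-N3 is drawn triple on the left and sits inside the ring on the right. I want two things from the calculation: the place of the transition state on the way, and the price of reaching it.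

For the energies, unless the sentence names something else, read every energy as electronic energy at B3LYP-D3(BJ)/def2-SVP in the gas phase and every barrier as measured from the minimum at the reactant end of the path. For the bonds, the bond orders are of Wiberg's kind, in the IAO basis.

Where does the transition state lie? 15% of the stretch of the path in which the bonds change lies before the transition state. How far has the new bond come at that point? At the transition state the forming bond stands at 11% of its change in bond order; under 40% counts as early and over 60% as late, so it is early; the per cent of the stretch measures something else, the place on the way. How high is the climb to the transition state? The calculation gives a barrier of 5.8 kcal/mol in electronic energy above the minimum at the reactant end of the path at B3LYP-D3(BJ)/def2-SVP in the gas phase, and alongside it stands a barrier of 4.1 kcal/mol in electronic energy above the minimum at the reactant end of the path at ωB97M-V/def2-TZVP//B3LYP-D3(BJ)/def2-SVP in the gas phase. The path has a single stage.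

Now look at the atoms C1 and N5 along the path: once 24% of the stretch of the path in which the bonds change lies behind, the electronic energy at B3LYP-D3(BJ)/def2-SVP in the gas phase has come to 5.5 kcal/mol above the minimum at the reactant end of the path; C1-N5 measures 2.37 Å (bond order 0.24). At what place does C1-N5 come to the middle of its change? C1-N5 reaches half of its change at 57% of the stretch of the path in which the bonds change. Then the same pair of atoms again, C1 and N5: once 75% of the stretch of the path in which the bonds change lies behind, the electronic energy at B3LYP-D3(BJ)/def2-SVP in the gas phase has come to 16.1 kcal/mol below the minimum at the reactant end of the path; C1-N5 measures 1.76 Å (bond order 0.86).

The path goes on beyond the point at 75% of that stretch: the energy there is still 36.5 kcal/mol above the minimum at the product end of the path. The step as a whole comes out at a -52.6 kcal/mol reaction energy in electronic energy between the minima at the two ends of the path at B3LYP-D3(BJ)/def2-SVP in the gas phase. This step's reaction energy is better taken from ωB97M-V/def2-TZVP, which on the same geometries gives -65.6 kcal/mol.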